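`C=[C:4](C)[O:6]/[C:7](C)=[CH:5]/N`

As drawn, a methyl group and a methylene end sit on C4, a methyl group sits on C7, and an amino group and one hydrogen sit on C5, while O6 links C4 and C7 in the reaction `C=[C:4](C)[O:6]/[C:7](C)=[CH:5]/N>>C=[C:4](C)[C@H:5](N)[C:7](C)=[O:6]`.

This step is classed by the bonds that change in it: a carbon-carbon bond forms, a carbon-oxygen bond breaks, a carbon-oxygen single bond becomes a double bond and a carbon-carbon double bond becomes a single bond; the other members are steps that start from one molecule, taken from a public data set and computed anew, that share this pattern. Membership goes by the changing bonds and by which of them share an atom, not by what else the molecule bears; the largest member has 10 non-hydrogen atoms.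

The reactant is an open-chain ether: O6 carries two alkenyl arms. In one arm C4 is doubly bonded to its methylene end. In the other arm C7 is doubly bonded to C5, with O6 on one carbon of that double bond and the amino group on the other. C4 and C5 are unbonded in the reactant, and they stand three bonds apart along the chain through O6 and C7. C4-O6 breaks and C4-C5 forms, and the alkenyl arm of C4 passes from O6 to C5. C7-O6 rises to a double bond, and C7-C5 drops to a single bond. At the saddle point C4, O6, C7 and C5 form a ring of four atoms. The product is a ketone with O6 as its carbonyl oxygen, and what is new in it is the C4-C5 bond: C5, drawn as a stereocentre, now bears C4, C7, the amino group and one hydrogen.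

The geometries come from B3LYP-D3(BJ)/def2-SVP; the barriers, electronic energies in the gas phase, count from the minimum at the reactant end of the path. This step's barrier reads 72.8 kcal/mol at M06-2X/def2-TZVP and 69.1 kcal/mol at ωB97M-V/def2-TZVP, a move by -3.7 kcal/mol. The class's own record, 82 steps computed alike: a median move of -3.0 kcal/mol, eight of ten from -3.8 kcal/mol to -1.1 kcal/mol: this step lies inside that span. The barrier at ωB97M-V/def2-TZVP of a next step computed alike is estimated by its barrier at M06-2X/def2-TZVP with the class's median added, give or take 1.9 kcal/mol: in the class itself that held for eight of ten or more of the steps. Left as it stands, this step's 72.8 kcal/mol at M06-2X/def2-TZVP lies 3.7 kcal/mol from its barrier at ωB97M-V/def2-TZVP; adding the median gives 69.8 kcal/mol and leaves 0.7 kcal/mol: within the allowance. This step is one of the 82 steps counted.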